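Draw the azide and the two alkynes side by side. The azide is `[N-:8]=[N+:6]=[N:4]c1ccc(F)cc1`, with a fluorophenyl ring on N4, and it is the same in both reactions. The trifluoromethoxy member uses the alkyne `[CH:9]#[C:5]COC(F)(F)F`, and the difluoromethyl member uses `[CH:9]#[C:5]CC(F)F`. In both alkynes the terminal carbon C9 carries a hydrogen and the inner carbon C5 carries a methylene group. The reaction as drawn is `Fc1ccc([N:4]=[N+:6]=[N-:8])cc1.FC(F)(F)OC[C:5]#[CH:9]>>Fc1ccc(-[n:4]2[n:6][n:8][cH:9][c:5]2COC(F)(F)F)cc1`: N4-C5 forms, N8-C9 forms, and the triazole ring closes. The difluoromethyl member makes the same two bonds. The one change sits further off, on the far side of that methylene.

From the structures one would expect either group to act on C5 only through the saturated methylene. The forecaster reasoned that both groups would pull some density out of the alkyne. It thought the trifluoromethoxy group would be the somewhat stronger withdrawer. It also reasoned, mistakenly, that this group would sit one atom further from the alkyne (both groups are in fact bonded directly to the methylene), and from this that the two effects would largely cancel. The forecaster expected barriers essentially the same, with a small gap leaving the trifluoromethoxy member slightly lower.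

Unless something else is named, barriers are counted from the separated molecules and given in electronic energy, in the gas phase, at ωB97M-V/def2-TZVP//B3LYP-D3(BJ)/def2-SVP. The blind forecast that the two barriers would come out about the same does not hold: the barrier in electronic energy above the separated molecules at ωB97M-V/def2-TZVP//B3LYP-D3(BJ)/def2-SVP in the gas phase for the difluoromethyl member, 19.4 kcal/mol, is higher than that for the trifluoromethoxy member, 17.9 kcal/mol. As to the size of the gap, the blind forecast of 0.4 kcal/mol for the gap between the two barriers in electronic energy above the separated molecules at ωB97M-V/def2-TZVP//B3LYP-D3(BJ)/def2-SVP in the gas phase came out 1.1 kcal/mol too small. Set side by side, the barrier in electronic energy above the separated molecules at ωB97M-V/def2-TZVP//B3LYP-D3(BJ)/def2-SVP in the gas phase of the difluoromethyl member lies 1.5 kcal/mol above that of the trifluoromethoxy member.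

Now the transition states of the two members. Charges are IAO charges and bond orders are Wiberg bond orders in the IAO basis, at B3LYP-D3(BJ)/def2-SVP. The transition state is early in both members. The two members are about the same in the mean share of their change in bond order that the two forming bonds have made, the charge on N4, the charge on N8 and the synchronicity, all at the transition state.

The forming bond N4-C5 ends on the carbon that carries the changed side chain. At that atom, the charge on C5 at the transition state of the trifluoromethoxy member, -0.04 e, is more negative than that at the transition state of the difluoromethyl member, -0.01 e. The other forming bond, N8-C9, ends on the terminal carbon. There, the charge on C9 at the transition state of the difluoromethyl member, -0.22 e, is more negative than that at the transition state of the trifluoromethoxy member, -0.19 e.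

The step ends in the triazoles `Fc1ccc(-n2nncc2COC(F)(F)F)cc1` and `Fc1ccc(-n2nncc2CC(F)F)cc1`. For these two products, the reaction energy in electronic energy between the separate, relaxed molecules of the two sides at ωB97M-V/def2-TZVP//B3LYP-D3(BJ)/def2-SVP in the gas phase for the trifluoromethoxy member, -74.3 kcal/mol, is lower than that for the difluoromethyl member, -71.6 kcal/mol. Finally, the barrier in electronic energy above the separated molecules at B3LYP-D3(BJ)/def2-SVP in the gas phase for the difluoromethyl member, 13.6 kcal/mol, is higher than that for the trifluoromethoxy member, 11.4 kcal/mol.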